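`[Rh+2:1]<-1<-2<-3<-4(<-[c]5([c]1(C)[c]2(C)[c-]4([c]35C)C)C)(<-[n:3]1nc(N2CCC(Oc3ccccc3Cl)CC2)ccc1-c1[cH:4]coc1)[O:5]C(C(C)(C)C)=[O:6]`

My organic partner is a pyridazine, bound to rhodium through N3. A furan ring sits on the ring carbon next to N3. C4 is the furan carbon beside that link, and it carries H4. At the other end of the pyridazine a piperidine hangs by its nitrogen, and that ring bears a chlorophenoxy group. Here is the step. `[Rh+2:1]<-1<-2<-3<-4(<-[c]5([c]1(C)[c]2(C)[c-]4([c]35C)C)C)(<-[n:3]1nc(N2CCC(Oc3ccccc3Cl)CC2)ccc1-c1[cH:4]coc1)[O:5]C(C(C)(C)C)=[O:6]>>[Rh+2:1]1<-2<-3<-4<-5(<-[c]6(C)[c]5(C)[c]2(C)[c]4([c-]63C)C)(<-[n:3]2nc(ccc2-c2coc[c:4]21)N1CCC(CC1)Oc1c(cccc1)Cl)<-[O:5]=C([OH:6])C(C)(C)C` The step is a carbon-hydrogen cleavage at rhodium in which a bound carboxylate takes the hydrogen. I take all my numbers from one place. The origin of both geometries and energies is OrbMol v2, a neural network potential. Now I read the metal. The ligands on Rh1 at the start include pentamethylcyclopentadienyl and pivalate. O5 is the carboxylate oxygen on Rh1. O6 is the carbonyl oxygen of the same group, and the drawing gives it no bond to the metal. Which atoms move? As drawn, Rh1-C4 and H4-O6 form, and C4-H4 breaks. At the end I find a new five-membered ring: Rh1, C4, the furan carbon beside it, the pyridazine carbon and N3. The pivalate has turned into pivalic acid, held on Rh1 through O5, with the former H4 on O6. How far is C4 from the metal before anything happens? At the start C4 is within reach of Rh1, a contact that is not drawn. What does the whole complex carry? The whole is a cation with one charge, computed without a counterion. Does H4 travel on a straight line between C4 and O6? At the transition state the angle C4-H4-O6 comes to 167°. Now I walk the three points, starting with the new metal-carbon bond. At the saddle point Rh1-C4 measures 2.21 Å; it is 2.64 Å in the reactant form and 2.04 Å in the product form. Then I follow the hydrogen. C4-H4 is 1.09 Å in the reactant form and 1.31 Å at the transition state. At the saddle point H4-O6 is 1.35 Å, in the product form 0.99 Å. I turn to the atoms that stay on the metal. Rh1-O5 is 2.10 Å at the saddle, against 2.06 Å in the reactant form and 2.17 Å in the product form. Rh1-N3 stays at 2.09 Å throughout. Last come the angles at Rh1. The angle O5-Rh1-C4 is 98° in the transition state. The angle N3-Rh1-C4 goes from 79° in the transition state to 78° in the product form. That gives me the shape, and I move to the energies. OrbMol v2 imitates ωB97M-V/def2-TZVPD; a small network taught at this level on similar steps corrected its electronic energies. I fix my scale before I read anything. Gas-phase electronic energy is meant, measured from the starting minimum. The path crosses a saddle point 8.4 kcal/mol above the start. A single initial conformer stands behind the barrier. Where does that count begin? The barrier counts from the form with a free carboxylate arm, not from the chelate. I read the end of the path next. The end lies 6.6 kcal/mol below the start. From the product form, the same saddle costs 15.0 kcal/mol for the reverse step. One caution stays with me. Electronic energies contain no zero-point energy, and a hydrogen moves in this step.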